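The reactant side is a small formamide: a formyl group on a nitrogen that also carries one hydrogen and a methyl group. Here is the labelled reaction: `O=[CH:6][NH:5][CH3:8]>>O=[CH:6][NH2+:5][CH2-:8]`. As drawn, one methyl hydrogen goes over to the neighbouring nitrogen. C8-H8 breaks and N5-H8 forms, and the drawing ends with a formal plus on nitrogen and a formal minus on the carbon beside it.

Reactant end of the path, transition state, product end: in that order, the named atoms' IAO charges, at B3LYP-D3(BJ)/def2-SVP, in e: C8 -0.28, -0.47, -0.58; H8 0.13, 0.32, 0.30; N5 -0.32, -0.40, -0.20; C6 0.30, 0.33, 0.25.

C8 is the methyl carbon, bonded to the nitrogen and drawn as the carbanion on the product side; in the calculation, the largest shift toward negative charge among the named atoms on the way to the transition state is C8's: 0.19 e. H8 is the hydrogen that starts on that methyl carbon and is drawn on the nitrogen afterwards, and on the way to the transition state H8 has become more positive by 0.19 e: the largest such shift among the named atoms. Summed without regard to sign, the charge on the named atoms is larger at the transition state than at either end of the path.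

The Wiberg bond orders (IAO basis, at B3LYP-D3(BJ)/def2-SVP) of the bonds that change, again at the reactant end of the path, the transition state and the product end: N5-H8 0.01, 0.67, 0.87; C8-H8 0.96, 0.20, 0.00; N5-C6 1.24, 1.11, 0.88.

C8-H8 makes up 93% of the stretching of the two forming and breaking bonds in the transition state's imaginary mode (692i cm-1): the largest share. H8 is the one atom at which both the breaking bond and the forming bond end. Reactant end of the path, transition state, product end: in that order, the sum of the Wiberg orders of the changing bonds that end at one atom: H8 (N5-H8 and C8-H8): 0.97, 0.87, 0.87, the transition state's neither the lowest nor the highest of the three by as much as 0.10.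

For this hydrogen transfer from the methyl carbon to the amide nitrogen the calculation gives a barrier of 97.9 kcal/mol in electronic energy above the minimum at the reactant end of the path at ωB97M-V/def2-TZVP//B3LYP-D3(BJ)/def2-SVP in the gas phase.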